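Which number is "the barrier" of this step, when several get quoted for it?

Good question; let us take it slowly and begin with the drawing: `C(C)([C@@H]1CCC(=CC1)C)(C)OC(=O)C[N:7]1CCC(=O)CC1.[CH3:2][Br:3]>>C1=C(CC[C@H](C1)C(OC(=O)C[N+:7]1([CH3:2])CCC(=O)CC1)(C)C)C.[Br-:3]`. N7 is a ring nitrogen: its two ring neighbours are methylene groups, and its third neighbour is a methylene that carries the ester group. C2 carries three hydrogens and Br3. Between the two sides N7-C2 forms and C2-Br3 breaks; in the product N7 bears a formal positive charge and Br3 is a bromide anion. What happens here is a halide displacement at carbon by a tertiary amine.

So what is open? How high is the saddle point? What becomes of that height when the kind of energy changes? From where is it counted? Let us fix one convention: energies are gas-phase electronic energy, measured from the separated molecules, if nothing else is said. OrbMol v2 (a neural network potential) supplied the coordinates and energies. In that convention this step has a barrier that comes to 26.5 kcal/mol in electronic energy above the isolated molecules. A single starting conformer stands behind the barrier.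

That is the bare electronic number, the first in the line of kinds of energy. The next kind to look at is free energy. Low modes after Grimme means that each vibration's entropy lies between that of a harmonic oscillator and that of a free rotor, the softer the vibration the closer to the rotor, while zero-point energy and enthalpy stay harmonic. For the step the calculation then gives a barrier that comes to 39.7 kcal/mol in free energy (low modes after Grimme, at 298 K and 1 atm) above the isolated molecules. Free energy in place of electronic energy lifts the barrier from the isolated molecules by 13.2 kcal/mol.

Now the count itself: from where does it run? The reactant side offers a second zero. The same saddle point also carries a barrier that comes to 32.8 kcal/mol in electronic energy above the partners' complex. Counting from the complex of both partners instead of the separated molecules adds 6.3 kcal/mol to the electronic barrier. Beside it stands a barrier that comes to 34.6 kcal/mol in free energy above the complex of the two partners. The potential was trained to match ωB97M-V with def2-TZVPD.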